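How high is the barrier of this step, and how far does the number differ from one level to another?

Let us go slowly and start with the drawing: `O=C1CC[N+:3](=[CH2:5])[N-:8]1.C[N:2]=[CH2:1]>>C[N:2]1[CH2:5][N:3]2CCC(=O)[N:8]2[CH2:1]1`. Look at the groups around the reacting atoms in the left-hand molecule. C5 is a methylene end, joined by a double bond to N3, and N3 carries the positive charge. N8 carries the negative charge; it sits beside N3 and also next to the ring's carbonyl carbon. These two nitrogens belong to a five-membered ring. In the partner, N2 bears a methyl group, and a double bond joins it to C1, another methylene end.

Now follow the atoms across the arrow. Two bonds form, C5-N2 and N8-C1. C5-N3 drops to a single bond, and N2-C1 drops to a single bond. The product has two five-membered rings, and they share N3 and N8. The step drawn here, read from left to right, is a 1,3-dipolar cycloaddition of an azomethine imine to an imine.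

The calculation locates an exo saddle point, and it was optimised, along with the minima on both sides, at B3LYP-D3(BJ)/def2-SVP in the gas phase. Every other level here is a single point on those geometries. That leaves two open questions. How high does the saddle point stand above the separated molecules? And what number does each of the other levels give?

The level is B3LYP-D3(BJ)/def2-SVP in the gas phase and the energies are given in electronic energy, unless something else is named; a barrier is counted from the separated molecules. Our starting figure is a barrier in electronic energy above the separated molecules at B3LYP-D3(BJ)/def2-SVP in the gas phase that comes to 6.4 kcal/mol. Let us take the other levels one functional after another, and within each, one basis set after another. We begin with a barrier in electronic energy above the separated molecules at B3LYP/6-31G(d)//B3LYP-D3(BJ)/def2-SVP in the gas phase that comes to 13.6 kcal/mol. Beside it stands a barrier in electronic energy above the separated molecules at B3LYP-D3(BJ)/def2-TZVP//B3LYP-D3(BJ)/def2-SVP in the gas phase that comes to 10.6 kcal/mol. The next pair opens with a barrier in electronic energy above the separated molecules at ωB97X-D/def2-SVP//B3LYP-D3(BJ)/def2-SVP in the gas phase that comes to 7.4 kcal/mol. Its companion is a barrier in electronic energy above the separated molecules at ωB97X-D/6-311+G(d,p)//B3LYP-D3(BJ)/def2-SVP in the gas phase that comes to 9.3 kcal/mol. The list closes with a barrier in electronic energy above the separated molecules at M06-2X/6-311+G(d,p)//B3LYP-D3(BJ)/def2-SVP in the gas phase that comes to 8.1 kcal/mol.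

What about the two ends of the path? Here the calculation starts from a reaction energy of -34.0 kcal/mol in electronic energy between the separate, relaxed molecules of the two sides at B3LYP-D3(BJ)/def2-SVP in the gas phase. In the same order, the first entry is a reaction energy of -25.7 kcal/mol in electronic energy between the separate, relaxed molecules of the two sides at B3LYP/6-31G(d)//B3LYP-D3(BJ)/def2-SVP in the gas phase. Then comes a reaction energy of -25.4 kcal/mol in electronic energy between the separate, relaxed molecules of the two sides at B3LYP-D3(BJ)/def2-TZVP//B3LYP-D3(BJ)/def2-SVP in the gas phase. The next pair opens with a reaction energy of -42.7 kcal/mol in electronic energy between the separate, relaxed molecules of the two sides at ωB97X-D/def2-SVP//B3LYP-D3(BJ)/def2-SVP in the gas phase. Its companion is a reaction energy of -36.5 kcal/mol in electronic energy between the separate, relaxed molecules of the two sides at ωB97X-D/6-311+G(d,p)//B3LYP-D3(BJ)/def2-SVP in the gas phase. The last entry is a reaction energy of -36.7 kcal/mol in electronic energy between the separate, relaxed molecules of the two sides at M06-2X/6-311+G(d,p)//B3LYP-D3(BJ)/def2-SVP in the gas phase.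

So how large is each shift in the barrier, set against the level of the geometry? Keep the same order of levels. To begin, in electronic energy in the gas phase, the change from B3LYP-D3(BJ)/def2-SVP to B3LYP/6-31G(d)//B3LYP-D3(BJ)/def2-SVP raises the barrier, counted from the separated molecules, by 7.2 kcal/mol. Next, in electronic energy in the gas phase, the change from B3LYP-D3(BJ)/def2-SVP to B3LYP-D3(BJ)/def2-TZVP//B3LYP-D3(BJ)/def2-SVP raises the barrier, counted from the separated molecules, by 4.2 kcal/mol. For the following pair, in electronic energy in the gas phase, the change from B3LYP-D3(BJ)/def2-SVP to ωB97X-D/def2-SVP//B3LYP-D3(BJ)/def2-SVP moves the barrier, counted from the separated molecules, by 1.0 kcal/mol, which counts as about the same. Its companion gives this: in electronic energy in the gas phase, the change from B3LYP-D3(BJ)/def2-SVP to ωB97X-D/6-311+G(d,p)//B3LYP-D3(BJ)/def2-SVP raises the barrier, counted from the separated molecules, by 2.9 kcal/mol. Finally, in electronic energy in the gas phase, the change from B3LYP-D3(BJ)/def2-SVP to M06-2X/6-311+G(d,p)//B3LYP-D3(BJ)/def2-SVP raises the barrier, counted from the separated molecules, by 1.7 kcal/mol.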